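Which groups sit on the reacting atoms? You can read them off the drawing: `COC[N:6]=[N+:5]=[N-:7].CS(=O)(=O)[C:9](C)=[CH2:3]>>COC[N:6]1[N:5]=[N:7][CH2:3][C@:9]1(C)S(C)(=O)=O`. The step drawn here, read from left to right, is a 1,3-dipolar cycloaddition of an azide to an alkene. Start with the azide. N6 carries a methoxymethyl group, N5 is the middle nitrogen with the formal positive charge, and N7 is the terminal nitrogen with the formal negative charge. Now the alkene. C9 bears a methyl group and a methylsulfonyl group, attached through sulfur, and C3 is a methylene end with two hydrogens. Which end of the azide meets which carbon? N6-C9 forms, linking the nitrogen that holds the methoxymethyl group to the carbon that holds the methyl and methylsulfonyl groups. N7-C3 forms, linking the terminal nitrogen to the methylene end. And what do you lose from the drawn double bonds? In the azide, N6-N5 drops to a single bond. In the alkene, C9-C3 drops to a single bond. At the saddle point, N6, N5, N7, C3 and C9 form a ring of five atoms. In the product, N5 and N7 carry no formal charge. A solvent model enters by single points alone, on the geometries optimised in the gas phase; the zero of every barrier is the separated molecules; every barrier here is an electronic energy at B3LYP-D3(BJ)/def2-SVP. For this step a barrier of 10.7 kcal/mol in a conductor-like polarizable continuum model of acetonitrile stands beside one of 8.9 kcal/mol in the SMD (solvation model based on density) continuum model of acetonitrile, and the shift is -1.8 kcal/mol. Looking at all 647 counted steps of this class, the same change of model shifts the barrier by -1.4 kcal/mol in the median, and by -1.7 kcal/mol to -1.0 kcal/mol in eight of ten; this step belongs to those counted and lies below that span. Should a further step of the class come up, the estimate of the barrier in the SMD model of acetonitrile is the value in the conductor-like model of acetonitrile less 1.4 kcal/mol; the margin that goes with the estimate is 0.4 kcal/mol, the span's greatest distance from the median; what the margin covers is the shift's spread among the counted steps, not a model's error. Worked through for this step, 10.7 kcal/mol less 1.4 kcal/mol equals 9.3 kcal/mol; the calculation in the SMD model of acetonitrile gives 8.9 kcal/mol; the two lie 0.4 kcal/mol apart, inside the margin; without the 1.4 kcal/mol of the rule the gap is 1.8 kcal/mol; a step past the span's end nearer the median may still be inside the margin, which goes by the longer side. On the same geometries the more reliable ωB97M-V/def2-TZVP puts this step's gas-phase barrier 8.6 kcal/mol higher than B3LYP-D3(BJ)/def2-SVP does.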